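`C[C:3]([CH:4]=[CH2:9])=[CH2:1].c1cc(C[CH:6]=[O:7])ccn1`

C9-C6 and C1-O7 are the two bonds that have to be made in `C[C:3]([CH:4]=[CH2:9])=[CH2:1].c1cc(C[CH:6]=[O:7])ccn1>>C[C:3]1=[CH:4][CH2:9][C@@H:6](Cc2ccncc2)[O:7][CH2:1]1`. The partners are the diene `[CH2:9]=[CH:4][C:3](=[CH2:1])C` and the aldehyde `[O:7]=[CH:6]Cc1ccncc1`. In the diene, C9-C4 drops to a single bond, C3-C1 drops to a single bond, and C4-C3 rises to a double bond. In the aldehyde, C6-O7 drops to a single bond. The product `CC1=CC[C@@H](Cc2ccncc2)OC1` has a ring of six atoms.

A second reaction differs in one group. The methyl member carries a methyl group on C3; the fluoro member, with the diene `[CH2:9]=[CH:4][C:3](=[CH2:1])F`, carries a fluorine atom at that place. C3 is an end of neither new bond. It stands next to C1, an end of C1-O7, and two bonds from C9, an end of C9-C6.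

What has to be known? How high is the barrier in each member, and where does each step end? The drawings alone leave both open.

The setting, unless another is named: electronic energy, ωB97M-V/def2-TZVP//B3LYP-D3(BJ)/def2-SVP, the gas phase, with a barrier measured from the separated molecules. Each member's transition state is the exo one; the endo paths are not compared here. As for the barrier, from the methyl member to the fluoro member the barrier in electronic energy above the separated molecules at ωB97M-V/def2-TZVP//B3LYP-D3(BJ)/def2-SVP in the gas phase goes up by 2.0 kcal/mol, from 25.8 kcal/mol to 27.8 kcal/mol.

Can the difference be seen at the transition state? That question needs a measure for the bonds. By bond order is meant the Wiberg bond order in the IAO basis, at B3LYP-D3(BJ)/def2-SVP. The bond to ask about is C1-O7, the one beside the group. Then comes C9-C6, at the other end of the forming ring. How long is each, how far has each come, and how evenly do they change? The two members are about the same in the C9-C6 distance, the C1-O7 distance, the mean share of their change in bond order that the two forming bonds have made and the synchronicity, all at the transition state.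

And where does the saddle point stand on the path between the two sides? The transition state is central in both members.

Then the end of the step: where do the two products lie, counted from the separate molecules? The reaction energy in electronic energy between the separate, relaxed molecules of the two sides at ωB97M-V/def2-TZVP//B3LYP-D3(BJ)/def2-SVP in the gas phase for the methyl member, -29.9 kcal/mol, is lower than that for the fluoro member, -27.5 kcal/mol.

One thing is left to ask: how far does the gap in barrier hang on the method used for the energy? The barrier in electronic energy above the separated molecules at B3LYP-D3(BJ)/def2-SVP in the gas phase for the methyl member, 19.3 kcal/mol, is lower than that for the fluoro member, 21.6 kcal/mol.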